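The question: what does "the barrier" of the step `Cl[C:2]1=[CH:7]C[CH:9]=[CH:5]1.CC/[CH:6]=[N:1]/C>>CC[C@@H:6]1[C@@H:9]2C[C@@H:7]([C:2](Cl)=[CH:5]2)[N:1]1C` mean, when one saddle point can be quoted as several different numbers?

Two bonds have to be made, C9-C6 and C7-N1. C6-N1 drops to a single bond, as do C2-C7 and C9-C5, while C5-C2 rises to a double bond. The atoms C7, C2, C5 and C9 belong to the five-membered ring of the diene `Cl[C:2]1=[CH:7]C[CH:9]=[CH:5]1`, and C2 carries the chlorine. In the partner `CC/[CH:6]=[N:1]/C`, C6 carries the ethyl group and N1 the methyl group. The product `CC[C@@H:6]1[C@H:9]2[CH:5]=[C:2](Cl)[C@H:7](C2)[N:1]1C` holds a new six-membered ring of C7, C2, C5, C9, C6 and N1, and the methylene carbon of the diene joins C7 and C9 as a one-atom bridge. At the transition state the reacting atoms form a ring of six atoms, and the geometry is exo, with ethyl as the reference group.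

The step drawn here, read from left to right, is a hetero-Diels-Alder reaction of a diene with a heterodienophile.

How high is the barrier, where does its count begin, and what happens to the number when the level and the medium change? Unless the sentence names something else, read every energy as electronic energy at ωB97M-V/def2-TZVP on geometries from B3LYP-D3(BJ)/def2-SVP in the gas phase and every barrier as measured from the separated molecules. On these terms the step carries a barrier of 24.8 kcal/mol at ωB97M-V/def2-TZVP//B3LYP-D3(BJ)/def2-SVP in the gas phase, in electronic energy, above the separated molecules.

Where else can the count begin? The two partners also form a complex, the minimum at the reactant end of the path. That second zero gives the same saddle point a barrier of 29.0 kcal/mol at ωB97M-V/def2-TZVP//B3LYP-D3(BJ)/def2-SVP in the gas phase, in electronic energy, above the complex of the two partners. How far apart do the two zeros lie? On the level of the geometries, counted from the complex of the two partners the barrier in electronic energy at B3LYP-D3(BJ)/def2-SVP in the gas phase is 5.7 kcal/mol higher than counted from the separated molecules. Keep basis-set superposition in mind: with a double-zeta basis, partners that sit close use each other's basis functions, so the complex and the saddle point both come out a few kcal/mol too low relative to the separated molecules.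

Next comes the level of theory, with the structures held fixed. Level after level on the same structures (the saddle point and the minima on both sides, from B3LYP-D3(BJ)/def2-SVP), the barrier in electronic energy above the separated molecules in the gas phase reads 19.9 kcal/mol at B3LYP-D3(BJ)/def2-SVP, 21.0 kcal/mol at M06-2X/6-31G(d), 24.8 kcal/mol at M06-2X/def2-TZVP, 17.4 kcal/mol at PBE0-D3(BJ)/def2-SVP and 24.8 kcal/mol at ωB97M-V/def2-TZVP. Set against the level of the geometries, from B3LYP-D3(BJ)/def2-SVP to M06-2X/6-31G(d)//B3LYP-D3(BJ)/def2-SVP the barrier, counted from the separated molecules, rises by 1.1 kcal/mol; both barriers are in electronic energy in the gas phase. In the same comparison, from B3LYP-D3(BJ)/def2-SVP to M06-2X/def2-TZVP//B3LYP-D3(BJ)/def2-SVP the barrier, counted from the separated molecules, rises by 4.9 kcal/mol; both barriers are in electronic energy in the gas phase. And in a third, from B3LYP-D3(BJ)/def2-SVP to PBE0-D3(BJ)/def2-SVP//B3LYP-D3(BJ)/def2-SVP the barrier, counted from the separated molecules, falls by 2.5 kcal/mol; both barriers are in electronic energy in the gas phase.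

Last comes the medium, in four continuum settings taken in turn. To begin with, the barrier, counted from the separated molecules, rises by 1.5 kcal/mol on the way from the gas phase into a conductor-like polarizable continuum model of acetonitrile, at B3LYP-D3(BJ)/def2-SVP, in electronic energy. Next, the barrier, counted from the separated molecules, rises by 2.1 kcal/mol on the way from the gas phase into the SMD (solvation model based on density) continuum model of acetonitrile, at B3LYP-D3(BJ)/def2-SVP, in electronic energy. Then the barrier, counted from the separated molecules, moves by 0.8 kcal/mol on the way from the gas phase into a conductor-like polarizable continuum model of toluene, at B3LYP-D3(BJ)/def2-SVP, in electronic energy: the two values count as about the same. Finally, the barrier, counted from the separated molecules, rises by 1.7 kcal/mol on the way from the gas phase into the SMD (solvation model based on density) continuum model of toluene, at B3LYP-D3(BJ)/def2-SVP, in electronic energy.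

Where does the step lead? The path has a -12.0 kcal/mol reaction energy at B3LYP-D3(BJ)/def2-SVP in the gas phase, in electronic energy, between the minima at the two ends of the path. It also has a -14.7 kcal/mol reaction energy at ωB97M-V/def2-TZVP//B3LYP-D3(BJ)/def2-SVP in the gas phase, in electronic energy, between the minima at the two ends of the path.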